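`C[C:9](=[CH2:4])[CH-:7][N+:6](c1ccc(C#N)cc1)=[CH2:8]>>C[C:9]1=[CH:7][N:6](c2ccc(C#N)cc2)[CH2:8][CH2:4]1`

`C[C:9](=[CH2:4])[CH-:7][N+:6](C(F)(F)F)=[CH2:8]>>C[C:9]1=[CH:7][N:6](C(F)(F)F)[CH2:8][CH2:4]1`

The pair shown is made of two reactions of a single class: from left to right as drawn, a 1,5-electrocyclisation of a C-vinyl azomethine ylide each time.

Both reactions work on the same five atoms: N6, C7, C8, C9 and C4. On the left-hand side of each stands an open-chain ylide. C4 is a methylene end doubly bonded to C9, and C9 is singly bonded to C7. C7 carries the formal negative charge. N6 carries the formal positive charge and is doubly bonded to C8, the other methylene end. On the right-hand side of each stands a neutral five-membered ring. The two methylene ends are joined there: the new bond C8-C4 forms. C7-C9 rises to a double bond. N6-C8 drops to a single bond, and C9-C4 drops to a single bond. The one group that is changed stands on N6, on both sides of each reaction. N6 is an atom whose bonds change, and the group sits directly on it. The 4-cyanophenyl member has an aromatic ring bonded to N6 through one ring carbon, and the cyano group stands on the ring carbon opposite, further off. The trifluoromethyl member has one carbon bonded to N6, and that carbon bears the three fluorines, next to N6.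

The four numbers rest on the structures optimised in the gas phase; one definition serves both members: right-hand side less left-hand side, taken between the reactant and the product, each at its lowest located minimum; reaction energies are ranked with their signs, the more negative being the lower, and not ranked at 1.0 kcal/mol or less apart; the reaction energies compared are electronic ones, from the single level B3LYP-D3(BJ)/def2-SVP. In the gas phase the 4-cyanophenyl member shows a reaction energy of -49.7 kcal/mol, the trifluoromethyl member one of -52.9 kcal/mol; the difference comes to 3.2 kcal/mol, and the lower value belongs to the trifluoromethyl member. The 4-cyanophenyl member has a reaction energy of -50.7 kcal/mol in a conductor-like polarizable continuum model of acetonitrile, the trifluoromethyl member one of -53.1 kcal/mol: a difference of 2.4 kcal/mol, and the trifluoromethyl member lies lower. The difference, the trifluoromethyl member's reaction energy less the 4-cyanophenyl member's, is what a formal exchange would cost or give: the trifluoromethyl member's reaction forwards together with the 4-cyanophenyl member's backwards. Between the gas phase and the conductor-like model of acetonitrile the shifts in reaction energy are -1.0 kcal/mol for the 4-cyanophenyl member, -0.2 kcal/mol for the trifluoromethyl member; the difference was -3.2 kcal/mol and becomes -2.4 kcal/mol: a change of 0.8 kcal/mol. For this class the count runs over 122 pairs, which draw on 78 reactions: by size, reaction energies shift by 1.8 kcal/mol in the median and differences change by 0.7 kcal/mol; eight in ten differences change by no more than 1.5 kcal/mol; for the 107 pairs that can be ranked in the gas phase, the ranking in the conductor-like model of acetonitrile is the same in 93, reversed in 1 and too close to call in 13; this pair is part of that count. Looking ahead to the next pair of this class, no correction is applied: the difference in the gas phase is taken over in the conductor-like model of acetonitrile, and eight times out of ten that misses by 1.5 kcal/mol or less; in 93 of the 107 ranked pairs the lower member stays the same; single reaction energies are shifted at least twice as much, 1.8 kcal/mol against 0.7 kcal/mol in the median; what is measured is the change of medium, not the error of the continuum model. This pair: a change of 0.8 kcal/mol in the difference, within the 1.5 kcal/mol that covers eight pairs in ten; the trifluoromethyl member stays the lower member, in the gas phase and in the conductor-like model of acetonitrile.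

How often such an estimate holds was counted on some computed cases of the class; for further cases it may hold less often.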